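What does "the barrier" mean for the step `COC(=O)[C:2](C)=[N+:4]=[N-:1].COC(=O)C[C:9]#[C:5]C>>COC(=O)C[C:9]1=[C:5](C)[C@:2](C)(C(=O)OC)[N:4]=[N:1]1`, and how high is it? C2 carries a methyl group and an ester group, and it is joined to N4, which is joined in turn to the terminal N1. The triple bond lies between C5, which carries a methyl group, and C9, which carries a methylene group bearing an ester group. Two bonds form, C2-C5 and N1-C9, so a ring of five atoms closes, and C2 keeps both its methyl group and its ester group in that ring.

As drawn, from left to right, this step is a 1,3-dipolar cycloaddition of a diazo compound to an alkyne.

The forecaster judged the alkyne unactivated and expected a modest orbital match. It reasoned that the barrier would be set mainly by the distortion needed to bend the diazo unit and the alkyne. It reasoned that the substituents on the reacting ends would add to that cost and lift the barrier above that of the simplest pairing of a diazo compound with an alkyne. The forecaster expected a strongly downhill reaction, with two pi bonds traded for two sigma bonds. It reasoned that the lost conjugation of the ester with the diazo group would make the step less exothermic.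

Unless something else is named, an energy here is an electronic energy at ωB97M-V/def2-TZVP on geometries from B3LYP-D3(BJ)/def2-SVP in the gas phase and a barrier is counted from the separated molecules. On that convention the calculation gives an 18.9 kcal/mol barrier at ωB97M-V/def2-TZVP//B3LYP-D3(BJ)/def2-SVP in the gas phase, in electronic energy, above the separated molecules. The blind forecast of 19.0 kcal/mol for the barrier in electronic energy above the separated molecules at ωB97M-V/def2-TZVP//B3LYP-D3(BJ)/def2-SVP in the gas phase was 0.1 kcal/mol too high, which counts as a hit.

The same saddle point can now be read in other kinds of energy. Zero-point energy brings a 20.1 kcal/mol barrier at ωB97M-V/def2-TZVP//B3LYP-D3(BJ)/def2-SVP in the gas phase, in electronic energy with zero-point energy, above the separated molecules. Enthalpy comes next, with a 19.4 kcal/mol barrier at ωB97M-V/def2-TZVP//B3LYP-D3(BJ)/def2-SVP in the gas phase, in enthalpy, above the separated molecules. The step to free energy gives a 34.1 kcal/mol barrier at ωB97M-V/def2-TZVP//B3LYP-D3(BJ)/def2-SVP in the gas phase, in free energy (harmonic, 1 atm), above the separated molecules.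

The treatment of low modes after Grimme gives each vibration an entropy between that of a harmonic oscillator and that of a free rotor, the closer to the rotor the softer the vibration, while zero-point energy and enthalpy stay harmonic. With this treatment the climb comes out as a 34.7 kcal/mol barrier at ωB97M-V/def2-TZVP//B3LYP-D3(BJ)/def2-SVP in the gas phase, in free energy (low modes after Grimme, 1 atm), above the separated molecules. The change of standard state gives a 32.3 kcal/mol barrier at ωB97M-V/def2-TZVP//B3LYP-D3(BJ)/def2-SVP in the gas phase, in free energy (harmonic, 1 M), above the separated molecules.

The level of theory is the next thing to vary. Level after level on the same structures (the saddle point and the minima on both sides, from B3LYP-D3(BJ)/def2-SVP), the barrier in electronic energy above the separated molecules in the gas phase reads 13.8 kcal/mol at B3LYP-D3(BJ)/def2-SVP, 13.0 kcal/mol at B3LYP-D3(BJ)/6-31G(d), 18.4 kcal/mol at B3LYP-D3(BJ)/def2-TZVP, 22.0 kcal/mol at M06-2X/def2-TZVP and 18.9 kcal/mol at ωB97M-V/def2-TZVP.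

A last variation of the barrier remains. Going from the gas phase to the SMD (solvation model based on density) continuum model of toluene at B3LYP-D3(BJ)/def2-SVP, in electronic energy, raises the barrier, counted from the separated molecules, by 2.6 kcal/mol, and going from the gas phase to the SMD (solvation model based on density) continuum model of acetonitrile at B3LYP-D3(BJ)/def2-SVP, in electronic energy, raises the barrier, counted from the separated molecules, by 3.8 kcal/mol.

What remains is where the step leads. The path ends with a reaction energy of -42.7 kcal/mol at ωB97M-V/def2-TZVP//B3LYP-D3(BJ)/def2-SVP in the gas phase, in electronic energy, between the minima at the two ends of the path. The separated molecules give a reaction energy of -51.1 kcal/mol at ωB97M-V/def2-TZVP//B3LYP-D3(BJ)/def2-SVP in the gas phase, in electronic energy, between the separate, relaxed molecules of the two sides. The blind forecast of -33.0 kcal/mol for the reaction energy in electronic energy between the separate, relaxed molecules of the two sides at ωB97M-V/def2-TZVP//B3LYP-D3(BJ)/def2-SVP in the gas phase was 18.1 kcal/mol too high.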